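`CCC(C)(C)[C:9]#[CH:3].C1CO[BH:1]O1`

Start with the drawing, and put your finger on the reacting atoms. In the alkyne, C3 is the terminal carbon and carries one hydrogen of its own. Its neighbour C9 carries a quaternary carbon, and that carbon bears two methyl groups and an ethyl group. The other molecule is a five-membered ring of one boron, two oxygens and two methylene carbons. B1 is bonded to both ring oxygens and to H1, and H1 is the one hydrogen on boron. Here is the whole step, with its labels: `CCC(C)(C)[C:9]#[CH:3].C1CO[BH:1]O1>>CCC(C)(C)[C:9](=[CH2:3])[B:1]1OCCO1`.

The step drawn here, read from left to right, is a hydroboration of an alkyne by a free monomeric borane, boron and hydrogen adding to one side over four centres.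

Now compare the left side with the right side, atom by atom. On the right, B1 is bonded to C9, and the former H1 is bonded to C3. So you can list the changes yourself: C9-B1 forms, C3-H1 forms, and B1-H1 breaks. You can also see that C9-C3 is drawn triple on the left and double on the right. On the right, C3 is a methylene end with the former H1 and its own hydrogen, and C9 holds B1 and the quaternary carbon. The ethyl and methyl groups stay where they are, and so does the ring with its two oxygens.

The drawing gives you the two sides. The way between them is what we walk now, from the left side to the right. Two conventions come with the walk. What follows is electronic energy at B3LYP-D3(BJ)/def2-SVP in the gas phase, with each barrier counted from the complex of the two partners, wherever nothing else is named. Bond orders are Wiberg bond orders in the IAO basis.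

Where do C9, B1, C3 and H1 stand at the first point we take? 2% into the stretch of the path in which the bonds change, the electronic energy at B3LYP-D3(BJ)/def2-SVP in the gas phase stands at 20.7 kcal/mol above the complex of the two partners; C9-B1 is 2.42 Å long (bond order 0.13), C3-H1 is 2.30 Å long (0.00), B1-H1 is 1.20 Å long (0.92).

Where does the transition state lie? 54% of the stretch of the path in which the bonds change lies before the transition state.

How high is it? The calculation gives a barrier of 36.3 kcal/mol at B3LYP-D3(BJ)/def2-SVP in the gas phase, in electronic energy, above the complex of the two partners. Right beside it stands a barrier of 38.1 kcal/mol at ωB97M-V/def2-TZVP//B3LYP-D3(BJ)/def2-SVP in the gas phase, in electronic energy, above the complex of the two partners.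

Is that transition state early or late? Early or late is judged here by the bond orders: on average the three forming and breaking bonds have come 34% of their way at the transition state (early under 40%, late over 60%), which makes it early; the place on the way, in per cent of the stretch, is a second measure.

Now compare C9-B1 with C3-H1. At the transition state, C9-B1 is further along than C3-H1. The path runs in one stage.

Next, keep your eye on H1, B1 and C3. 75% into the stretch of the path in which the bonds change, the electronic energy at B3LYP-D3(BJ)/def2-SVP in the gas phase stands at 17.8 kcal/mol above the complex of the two partners; C9-B1 is 1.58 Å long (bond order 0.81), C3-H1 is 1.18 Å long (0.67), B1-H1 is 1.50 Å long (0.22).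

Mind you, the point at 75% of that stretch is not the path's end: its energy stands 61.1 kcal/mol above the minimum at the product end of the path. The step comes out with a reaction energy of -43.3 kcal/mol at B3LYP-D3(BJ)/def2-SVP in the gas phase, in electronic energy, between the minima at the two ends of the path.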